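Here is the step on the board, and we take the structures slowly: `C[C:6]1=[CH:11][CH:12]=[C:8](C(F)(F)F)[CH2:3][CH2:13]1.[CH2:1]=[CH2:4]>>C[c:6]1[cH:11][cH:12][c:8](C(F)(F)F)[cH:3][cH:13]1.[CH3:1][CH3:4]`. The ring of `C[C:6]1=[CH:11][CH:12]=[C:8](C(F)(F)F)[CH2:3][CH2:13]1` has six atoms. C3 and C13 are the two ring carbons that each carry two hydrogens, and they are bonded to each other. We name one hydrogen on each after its carbon: H3 on C3 and H13 on C13. Next to C3 stands C8, which carries the trifluoromethyl group. Next to C13 stands C6, which carries the methyl group. C6 is joined by a double bond to C11, C8 is joined by a double bond to C12, and C11 and C12 are bonded to each other, each with one hydrogen. So C6 and C8 lie three bonds apart either way round the ring. The other molecule, `[CH2:1]=[CH2:4]`, has C1 and C4 joined by a double bond, each carrying two hydrogens.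

As drawn, from left to right, this step is a transfer of two hydrogens from a dihydroarene to an alkene, drawn as one step.

Reading the drawing, H3 leaves C3 and goes to C1, and H13 leaves C13 and goes to C4. So H3-C1 and H13-C4 form, H3-C3 and C13-H13 break, and C1-C4 drops to a single bond.

We now follow the path from the reactant end. Energies are given in electronic energy at B3LYP-D3(BJ)/def2-SVP in the gas phase and a barrier is counted from the complex of the two partners, unless something else is named. By bond order is meant the Wiberg bond order in the IAO basis, by charge the IAO charge.

Our eyes go to H3 and H13 and to the carbons C1, C3, C4 and C13. 4% into the stretch of the path in which the bonds change, the electronic energy at B3LYP-D3(BJ)/def2-SVP in the gas phase stands at 11.1 kcal/mol above the complex of the two partners; H3-C1 is 1.94 Å long (bond order 0.05), H13-C4 is 1.95 Å long (0.05), H3-C3 is 1.10 Å long (0.88), C13-H13 is 1.11 Å long (0.88).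

Where does the transition state lie? 52% of the stretch of the path in which the bonds change lies before the transition state.

And how high does it stand? The climb comes out as a 27.7 kcal/mol barrier at B3LYP-D3(BJ)/def2-SVP in the gas phase, in electronic energy, above the complex of the two partners. Beside it stands a 37.0 kcal/mol barrier at ωB97M-V/def2-TZVP//B3LYP-D3(BJ)/def2-SVP in the gas phase, in electronic energy, above the complex of the two partners.

How far have the four drawn bonds come at that saddle point? Early or late is judged here by the bond orders: on average the four forming and breaking bonds have come 41% of their way at the transition state (early under 40%, late over 60%), which makes it central; the place on the way, in per cent of the stretch, is a second measure.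

And how do H3-C3 and H3-C1 compare there? At the transition state, H3-C3 and H3-C1 are about equally far along.

Do H3-C1 and H13-C4 change together or one after the other? Along the path H13-C4 and H3-C1 change together.

And H3-C3 and C13-H13, the two that break? Along the path H3-C3 and C13-H13 change together. Along the path the bonds change in one stage.

Now H3 and H13 once more, between the same four carbons. 95% into the stretch of the path in which the bonds change, the electronic energy at B3LYP-D3(BJ)/def2-SVP in the gas phase stands at 16.0 kcal/mol below the complex of the two partners; H3-C1 is 1.09 Å long (bond order 0.90), H13-C4 is 1.09 Å long (0.91), H3-C3 is 1.82 Å long (0.06), C13-H13 is 1.84 Å long (0.05). The point at 95% of that stretch is not the path's end: its energy stands 22.3 kcal/mol above the minimum at the product end of the path. The calculation gives a reaction energy of -38.3 kcal/mol at B3LYP-D3(BJ)/def2-SVP in the gas phase, in electronic energy, between the minima at the two ends of the path.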